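Exam question: for the step `C[C@@H:5]([OH:4])[C@@H:7](O)[CH:8]=[O:3]>>C[CH:5]=[O:4].O/[CH:7]=[CH:8]\[OH:3]`, which bonds change, and how far does its barrier differ between two kinds of calculation?

O3-H4 has to be made, and O4-H4 and C5-C7 have to be broken. In this step a hydrogen-oxygen bond forms, a carbon-carbon bond breaks, a hydrogen-oxygen bond breaks, a carbon-carbon single bond becomes a double bond, a carbon-oxygen single bond becomes a double bond and a carbon-oxygen double bond becomes a single bond; the steps of its class, steps that start from one molecule, taken from two public data sets and computed anew, all share this pattern of bonds between the same elements. Membership goes by the changing bonds and by which of them share an atom, not by what else the molecule bears; the largest member has 10 non-hydrogen atoms.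

The reactant `C[C@@H:5]([OH:4])[C@@H:7](O)[CH:8]=[O:3]` is a dihydroxy aldehyde on a chain of four carbons, with C5 and C7 as its two stereocentres as drawn. C5 carries the methyl group, a hydrogen and the hydroxyl group O4-H4. C7 carries a hydrogen and a second hydroxyl group. C8 is the aldehyde carbon, with its hydrogen and its double bond to O3. No atom bears a formal charge as drawn. At the saddle point the six atoms H4, O3, C8, C7, C5 and O4 form a ring. Two molecules come out of one. C5-O4 rises to a double bond, and the fragment holding C5 and O4 is acetaldehyde `C[CH:5]=[O:4]`, its oxygen O4 now bare of hydrogen. The other fragment is the enediol `O/[CH:7]=[CH:8]\[OH:3]`: C7-C8 rises to a double bond, C8-O3 drops to a single bond, and O3 now bears the former H4, a hydroxyl group on C8 on the same side of the new double bond as the hydroxyl group on C7.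

Counted from the minimum at the reactant end of the path: electronic energies, gas phase, geometries from B3LYP-D3(BJ)/def2-SVP throughout. +6.2 kcal/mol: by so much this step's barrier moves from B3LYP-D3(BJ)/def2-SVP, 29.6 kcal/mol, to ωB97M-V/def2-TZVP, 35.8 kcal/mol. The class's own record, 36 steps computed alike: a median move of +6.0 kcal/mol, eight of ten from +4.0 kcal/mol to +7.6 kcal/mol: this step lies inside that span. What carries over to a next step computed alike is the barrier at B3LYP-D3(BJ)/def2-SVP plus the class's median, with an allowance of 2.0 kcal/mol, as an estimate of the barrier at ωB97M-V/def2-TZVP: the sum lay that near in eight of ten or more of the steps counted. Taken as it is, this step's barrier at B3LYP-D3(BJ)/def2-SVP misses the one at ωB97M-V/def2-TZVP by 6.2 kcal/mol; with the median added it reads 35.6 kcal/mol and misses by 0.2 kcal/mol: within the allowance. This step is itself among the 36 steps counted.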